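`CCO[C@H:8]1[O:3][CH:9]=[C:5]1C`

An ethoxy group and a hydrogen sit on C8, a methyl group sits on C5, and C9 bears one hydrogen, all as drawn in `CCO[C@H:8]1[O:3][CH:9]=[C:5]1C>>CCO/[CH:8]=[C:5](\C)[CH:9]=[O:3]`. The step drawn here, read from left to right, is a four-electron ring opening of a 2H-oxete.

What is the reactant? The reactant `CCO[C@H:8]1[O:3][CH:9]=[C:5]1C` is a four-membered ring of C8, O3, C9 and C5, with O3 as its one heteroatom, between C8 and C9. C8 is the saturated ring carbon and is drawn as a stereocentre: its four partners are O3, the ethoxy oxygen, hydrogen and C5. It therefore carries two oxygens. C9 and C5 share the double bond of the ring, which puts O3 on one alkene carbon and C8 and the methyl group on the other.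

Which bonds change? All four bonds of the ring do. O3-C8 breaks, and it is the one bond lost; no pair of atoms that stood apart in the reactant becomes bonded. O3-C9 rises to a double bond, C5-C8 rises to a double bond, and C9-C5 drops to a single bond. The bonds to the ethoxy oxygen, to the methyl group and to the two hydrogens appear in both structures as they stand.

What is new in the product? The ring is gone: `CCO/[CH:8]=[C:5](\C)[CH:9]=[O:3]` is an open chain. O3 is now the carbonyl oxygen of an aldehyde at C9, and C5-C8 is a carbon-carbon double bond, with C8 bearing the ethoxy group and C5 the methyl group and the aldehyde carbon. The stereocentre at C8 is gone too, and the drawing fixes the new double bond with the ethoxy and methyl groups cis to one another.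

Geometries from B3LYP-D3(BJ)/def2-SVP; on them electronic energies in the gas phase, barriers from the reactant at its lowest located minimum.

At M06-2X/def2-TZVP this step's barrier is 17.0 kcal/mol, at ωB97M-V/def2-TZVP 14.8 kcal/mol: a move by -2.2 kcal/mol. Of its class 206 steps are computed alike: for them that move has a median of -2.7 kcal/mol, and eight of ten lie between -3.1 kcal/mol and -2.3 kcal/mol: this step lies over the upper end of that span. The barrier at M06-2X/def2-TZVP with the class's median added came within 0.4 kcal/mol of the barrier at ωB97M-V/def2-TZVP in eight of ten or more of these steps: allow for as much on a next step of the class. This step's own sum, 14.3 kcal/mol, misses its barrier at ωB97M-V/def2-TZVP by 0.5 kcal/mol: more than the allowance.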